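`C[N+:8](C)(C)[N-:4][C:2](=[O:6])[c:3]1c(F)c(F)c(F)c(F)c1F`

Three methyl groups sit on N8 and an acyl carbon sits on N4 in the reactant of `C[N+:8](C)(C)[N-:4][C:2](=[O:6])[c:3]1c(F)c(F)c(F)c(F)c1F>>C[N:8](C)C.Fc1c(F)c(F)[c:3]([N:4]=[C:2]=[O:6])c(F)c1F`. As drawn, from left to right, this step is a Curtius-type rearrangement of an N-acyl aminimide, the carbon group passing from the acyl carbon to nitrogen as the tertiary amine leaves. N8 bears a formal positive charge and its neighbour N4 a formal negative charge, and the molecule as a whole is neutral. N4 has two bonded neighbours, N8 and C2, and carries no hydrogen. C2 is the acyl carbon: it is double-bonded to O6 and singly bonded to N4 and to C3. The aryl group is a ring of six carbons with five fluorine atoms, a pentafluorophenyl group. It is attached through C3, the one ring carbon without fluorine, and both ring neighbours of C3 bear fluorine. Two bonds break and one forms. N4-N8 breaks, and this separates trimethylamine, in which N8 bears its three methyl groups and is neutral as drawn. C3-C2 breaks, and C3-N4 forms, a new bond that places the pentafluorophenyl group on nitrogen. C2-N4 rises to a double bond, and C2 now bears two double bonds, to N4 and to O6, in the isocyanate group of the second product. N4 is neutral as drawn, bonded to C3 and C2. Both barriers count from the reactant at its lowest located minimum, at B3LYP-D3(BJ)/def2-SVP in the gas phase, with geometries and harmonic frequencies of that level; in this class one molecule passes through the saddle point. The zero-point energy is the vibrational energy left at absolute zero; the saddle point's share less the starting point's is added to the electronic barrier. The correction of -3.6 kcal/mol carries this step's electronic barrier, 32.2 kcal/mol, to the barrier with zero-point energy, 28.6 kcal/mol. With 33 of the class's steps counted the median correction is -4.0 kcal/mol; four in five range from -4.2 kcal/mol to -3.9 kcal/mol; the step told here lies over that range. With only the electronic barrier of a further step in hand: take off 4.0 kcal/mol, keep 0.2 kcal/mol as margin; at least four of five counted steps lay inside. Here: 32.2 kcal/mol less 4.0 kcal/mol leaves 28.2 kcal/mol, against 28.6 kcal/mol computed: 0.4 kcal/mol apart, outside the margin.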